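The bonds to be made and broken are read off the labels of `CC[C:3]#[C:8][CH2:6][O:2][S:7]CC(=O)OC>>CC[C:3](=[C:8]=[CH2:6])[S@@:7](CC(=O)OC)=[O:2]`: C3-S7 is made and C6-O2 is broken. As drawn, from left to right, this step is a [2,3]-sigmatropic rearrangement of a propargylic sulfenate to an allenyl sulfoxide. The reactant, `CC[C:3]#[C:8][CH2:6][O:2][S:7]CC(=O)OC`, is an open chain in which S7 has two partners: O2 and a methylene carbon that carries the methyl ester group. O2 links S7 to C6, another methylene carbon, and C6 is bonded to C8, one end of the triple bond C3-C8. C3, the other end of that triple bond, bears an ethyl group. The atoms S7, O2, C6, C8 and C3 form a chain in the reactant and a ring of five atoms at the transition state. The product, `[CH2:6]=[C:8]=[C:3](CC)[S@:7](=[O:2])CC(=O)OC`, is an allene that carries a sulfoxide group on one end. There C3 bears the ethyl group and S7, the latter through the new bond C3-S7, and C3-C8 is a double bond. C8-C6 is a double bond as well, which makes C6 the terminal methylene end of the allene, with two hydrogens and no oxygen. O2 is bonded to S7 alone, by the double bond O2-S7. S7 has three partners, and its configuration is drawn as defined. The energies are electronic, in the gas phase; by reaction energy is meant the difference between the reactant and the product, each at its lowest located minimum; both levels are run on one set of geometries, from B3LYP-D3(BJ)/def2-SVP. The reaction energy of this step is 6.6 kcal/mol at B3LYP-D3(BJ)/def2-SVP, -1.4 kcal/mol at ωB97M-V/def2-TZVP; the shift is -8.0 kcal/mol; the two levels give the reaction energy opposite signs. In this class, with 89 steps counted, the median shift is -7.8 kcal/mol, with eight of ten between -9.2 kcal/mol and -6.7 kcal/mol; among those counted, this step lies inside that span. On a further step of the class, the reaction energy at ωB97M-V/def2-TZVP is estimated as the one at B3LYP-D3(BJ)/def2-SVP less 7.8 kcal/mol, with a margin of 1.4 kcal/mol, as far as that span reaches from the median; such a margin covers the move from one level to the other and says nothing of the error left at the second. Worked on this step, 6.6 kcal/mol less 7.8 kcal/mol makes -1.2 kcal/mol; at ωB97M-V/def2-TZVP the calculation gives -1.4 kcal/mol; the two values lie 0.2 kcal/mol apart, inside the margin.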